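The forecaster had the drawn structures, the list of bonds that change, and the level and medium of the calculation. It saw no energy, no distance and no bond order. The starting material is the open chain `N/[N:8]=[C:5](N)/[C:7](O)=[CH:1]\N`, and the product is the four-membered ring `N[N:8]1[C:5](N)=[C:7](O)[C@H:1]1N`.

Reading the drawings is simple enough. N8 and C1 are the two ends of a four-atom chain that runs N8, C5, C7, C1. C1-N8 forms, and that closes a ring of four atoms. C5-N8 drops to a single bond, C7-C1 drops to a single bond, and C5-C7 rises to a double bond. C1 carries a hydrogen and an amino group. C7 carries the hydroxyl group, C5 an amino group, and N8 another amino group.

The forecaster reasoned that closing so small a ring from an open conjugated chain would be costly. It thought that the amino and hydroxyl groups would stabilize the open form by delocalization, and that this help would go missing in the ring. It argued that the two ends of the chain would give each other no real polar assistance. The forecaster expected a high barrier on these grounds. It also reasoned that the ring should be close to made before the energy stops going up, so the transition state would be late. The new bond should then already be short at that point.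

Now to the calculation. On the conventions, charges are IAO charges and bond orders are Wiberg bond orders in the IAO basis, at B3LYP-D3(BJ)/def2-SVP. The saddle point has a C1-N8 distance of 2.13 Å at the transition state and a bond order of 0.42 for C1-N8. For the ring itself the calculation gives a C1-N8 distance of 1.57 Å at the product end of the path. The other three bonds of the ring are part of the same event, and the calculation gives a bond order of 1.17 for C7-C1 at the transition state, a bond order of 1.42 for C5-C7 and a bond order of 1.26 for C5-N8. As for how the path runs, along the path the bonds change in one stage. As a gauge of the new bond, C1-N8 stands at 46% of its change in bond order at the transition state.

How high is the climb? For the energies, barriers are counted from the minimum at the reactant end of the path; unless something else is named they are given in electronic energy, in the gas phase, at ωB97M-V/def2-TZVP//B3LYP-D3(BJ)/def2-SVP. The calculation gives a barrier of 50.5 kcal/mol in electronic energy above the minimum at the reactant end of the path at ωB97M-V/def2-TZVP//B3LYP-D3(BJ)/def2-SVP in the gas phase. For the ring against the open chain it gives a reaction energy of 29.7 kcal/mol in electronic energy between the minima at the two ends of the path at ωB97M-V/def2-TZVP//B3LYP-D3(BJ)/def2-SVP in the gas phase.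

That leaves the three guesses, one at a time. On the height of the climb, the blind forecast of 45.0 kcal/mol for the barrier in electronic energy above the minimum at the reactant end of the path at ωB97M-V/def2-TZVP//B3LYP-D3(BJ)/def2-SVP in the gas phase came out 5.5 kcal/mol too low. On the new bond at the saddle point, the blind forecast of 1.92 Å for C1-N8 at the transition state came out 0.21 Å too short. On where the saddle point lies along the path, the blind forecast that the transition state would be late does not hold: the transition state is central.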